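I start from the drawing: `CC(C)[C:7]#[N+:9][N-:6]/[CH:4]=[N:1]/C>>CC(C)[c:7]1[n:1](C)[cH:4][n:6][n:9]1`. C7 carries the isopropyl group and is triple-bonded to N9. N9 bears the formal plus charge, and N6, next to it, bears the formal minus charge. N6 is joined to C4. C4 carries one hydrogen and a double bond to N1. N1 carries the methyl group. So one open chain runs from C7 through N9, N6 and C4 to N1, with a group on each end.

The step drawn here, read from left to right, is a ring closure of an N-imidoyl nitrile imine to a 4H-1,2,4-triazole.

One bond forms: C7-N1. The product has a five-membered ring. C4-N1 drops to a single bond, and N6-C4 rises to a double bond. C7-N9 is drawn triple on the left and double on the right. The formal charges are gone on the right.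

That settles the drawing. Three questions remain. How high is the climb to the saddle point? From which starting point do I count it? And what becomes of the number when I keep the geometries and change the method? I take them in that order.

The level is ωB97M-V/def2-TZVP//B3LYP-D3(BJ)/def2-SVP in the gas phase, the energies are given in electronic energy and a barrier is counted from the reactant at its lowest located minimum, unless something else is named. For this closure the calculation finds a barrier that comes to 3.5 kcal/mol above the reactant at its lowest located minimum, in electronic energy at ωB97M-V/def2-TZVP//B3LYP-D3(BJ)/def2-SVP in the gas phase.

Now the zero. One molecule reacts here, so there are no two partners to pull apart. I still have two starting points to look at, and I have used the lowest minimum of the reactant. Counted from the path's own end, the closure has a barrier that comes to 3.5 kcal/mol above the minimum at the reactant end of the path, in electronic energy at ωB97M-V/def2-TZVP//B3LYP-D3(BJ)/def2-SVP in the gas phase.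

Next comes the method. I hold every structure fixed and swap only the energy evaluation. Keeping the structures of the saddle point and of the minima on both sides as B3LYP-D3(BJ)/def2-SVP gave them, the barrier in electronic energy above the reactant at its lowest located minimum in the gas phase is 5.4 kcal/mol at B3LYP-D3(BJ)/def2-SVP, 5.9 kcal/mol at B3LYP/6-31G(d), 5.2 kcal/mol at B3LYP-D3(BJ)/def2-TZVP, 5.0 kcal/mol at M06-2X/6-31G(d) and 3.5 kcal/mol at ωB97M-V/def2-TZVP.

I go through the shifts one at a time. In electronic energy in the gas phase, the change from B3LYP-D3(BJ)/def2-SVP to B3LYP/6-31G(d)//B3LYP-D3(BJ)/def2-SVP moves the barrier, counted from the reactant at its lowest located minimum, by 0.5 kcal/mol: the two values count as about the same. Next, in electronic energy in the gas phase, the change from B3LYP-D3(BJ)/def2-SVP to B3LYP-D3(BJ)/def2-TZVP//B3LYP-D3(BJ)/def2-SVP moves the barrier, counted from the reactant at its lowest located minimum, by 0.2 kcal/mol: the two values count as about the same. Then, in electronic energy in the gas phase, the change from B3LYP-D3(BJ)/def2-SVP to M06-2X/6-31G(d)//B3LYP-D3(BJ)/def2-SVP moves the barrier, counted from the reactant at its lowest located minimum, by 0.4 kcal/mol: the two values count as about the same.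

That leaves the destination, the ring itself. The closure has a -52.7 kcal/mol reaction energy between the minima at the two ends of the path, in electronic energy at B3LYP-D3(BJ)/def2-SVP in the gas phase. The closure shows a -59.9 kcal/mol reaction energy between the minima at the two ends of the path, in electronic energy at ωB97M-V/def2-TZVP//B3LYP-D3(BJ)/def2-SVP in the gas phase.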